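`CC(=O)N[c:5]1nc[cH:8][n:3][n:4]1.Clc1ccc([C:6]#[CH:2])cc1`

Which number is "the barrier" of a step, when one saddle point can be quoted in several ways?

The saddle point is one, but a quoted barrier also carries a kind of energy, a zero, a level and a medium. Let us take a concrete step and begin with the structures. The first partner has a six-membered ring holding three nitrogen atoms. In that ring, C5 carries the acetylamino group and sits between N4 and the third ring nitrogen. C8 carries a hydrogen and is bonded to N3, and N3 is bonded to N4. In the second partner, the alkyne, C6 carries the chlorophenyl group and C2 carries a hydrogen. The reaction as drawn is `CC(=O)N[c:5]1nc[cH:8][n:3][n:4]1.Clc1ccc([C:6]#[CH:2])cc1>>CC(=O)N[c:5]1nc[cH:8][c:6](-c2ccc(Cl)cc2)[cH:2]1.[N:3]#[N:4]`. Two bonds form, C5-C2 and C8-C6, and two break, C5-N4 and N3-C8. N3 and N4 end up in the dinitrogen molecule. The product ring, as drawn, has six atoms, one of them nitrogen.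

As drawn, from left to right, this step is a Diels-Alder reaction of a triazine or pyridazine with an alkyne in which dinitrogen leaves in the same kinetic step. From the saddle point the path followed at this level leads down to the aromatic ring and dinitrogen and passes the bicyclic adduct's geometry without stopping at a minimum.

So how high is the saddle point above the complex? Does that height change with the kind of energy? And what happens on the same geometries at other levels?

For what comes next, the level is ωB97M-V/def2-TZVP//B3LYP-D3(BJ)/def2-SVP in the gas phase, the energies are given in electronic energy and a barrier is counted from the complex of the two partners, unless something else is named. The saddle point stands at a 34.7 kcal/mol barrier above the complex of the two partners, in electronic energy at ωB97M-V/def2-TZVP//B3LYP-D3(BJ)/def2-SVP in the gas phase.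

Now we walk through the kinds of energy. With zero-point energy included, the step shows a 34.3 kcal/mol barrier above the complex of the two partners, in electronic energy with zero-point energy at ωB97M-V/def2-TZVP//B3LYP-D3(BJ)/def2-SVP in the gas phase. The enthalpy of activation is the enthalpy difference between the saddle point and its starting minimum, which includes the zero-point energy and the thermal energy of motion. For this step the calculation has a 33.3 kcal/mol barrier above the complex of the two partners, in enthalpy at ωB97M-V/def2-TZVP//B3LYP-D3(BJ)/def2-SVP in the gas phase. Free energy is the next kind, and here we meet a 35.7 kcal/mol barrier above the complex of the two partners, in free energy (harmonic, 1 atm) at ωB97M-V/def2-TZVP//B3LYP-D3(BJ)/def2-SVP in the gas phase. A separate treatment of the low modes yields a 35.4 kcal/mol barrier above the complex of the two partners, in free energy (low modes after Grimme, 1 atm) at ωB97M-V/def2-TZVP//B3LYP-D3(BJ)/def2-SVP in the gas phase. The standard state is one more choice, and the harmonic treatment there brings a 35.7 kcal/mol barrier above the complex of the two partners, in free energy (harmonic, 1 M) at ωB97M-V/def2-TZVP//B3LYP-D3(BJ)/def2-SVP in the gas phase. With the low-mode treatment, the same choice comes to a 35.4 kcal/mol barrier above the complex of the two partners, in free energy (low modes after Grimme, 1 M) at ωB97M-V/def2-TZVP//B3LYP-D3(BJ)/def2-SVP in the gas phase.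

Now keep the geometries and exchange the level. On the geometries optimised at B3LYP-D3(BJ)/def2-SVP, the saddle point's and those of the minima on both sides, the barrier in electronic energy above the complex of the two partners in the gas phase comes to 34.9 kcal/mol at B3LYP-D3(BJ)/def2-SVP, 35.5 kcal/mol at M06-2X/6-311+G(d,p), 36.9 kcal/mol at ωB97X-D/def2-SVP, 37.4 kcal/mol at ωB97X-D/def2-TZVP and 34.7 kcal/mol at ωB97M-V/def2-TZVP.

Let us take the shifts one at a time. To begin with, with B3LYP-D3(BJ)/def2-SVP as the reference, M06-2X/6-311+G(d,p)//B3LYP-D3(BJ)/def2-SVP moves the barrier, counted from the complex of the two partners, by no more than 0.6 kcal/mol, in electronic energy in the gas phase: the two values count as about the same. In the same comparison, with B3LYP-D3(BJ)/def2-SVP as the reference, ωB97X-D/def2-SVP//B3LYP-D3(BJ)/def2-SVP gives a barrier, counted from the complex of the two partners, that is 2.0 kcal/mol higher, in electronic energy in the gas phase. Finally, with B3LYP-D3(BJ)/def2-SVP as the reference, ωB97X-D/def2-TZVP//B3LYP-D3(BJ)/def2-SVP gives a barrier, counted from the complex of the two partners, that is 2.5 kcal/mol higher, in electronic energy in the gas phase.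

That leaves the question of where the step leads. This step shows a reaction energy of -86.5 kcal/mol between the minima at the two ends of the path, in electronic energy at B3LYP-D3(BJ)/def2-SVP in the gas phase. It also has a reaction energy of -91.4 kcal/mol between the minima at the two ends of the path, in electronic energy at ωB97M-V/def2-TZVP//B3LYP-D3(BJ)/def2-SVP in the gas phase.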